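Notes on this step, for later. The forecaster could see the structures, the bonds that change, the level, the medium and what was asked. It could see no energy, no length and no charge from the calculation. What it was handed: `[N-:9]=[N+:8]=[O:7].CCCC[C:2]#[CH:3]>>CCCC[c:2]1[n:9][n:8][o:7][cH:3]1`. As drawn, from left to right, this step is a 1,3-dipolar cycloaddition of nitrous oxide to an alkyne. Partner A is `[N-:9]=[N+:8]=[O:7]`, which bears O7, N8 and N9, and partner B is `[CH:3]#[C:2]CCCC`, which bears C2 and C3. In the drawing, C2 carries the butyl chain and C3 carries a hydrogen. O7-C3 and N9-C2 form, and a ring of five atoms closes.

From those structures alone, here is how the forecaster reasoned. It argued that partner A would be a reluctant dipole, very stable in its linear form. Bending it to reach both alkyne carbons should cost a great deal of distortion energy. Partner B should also have to bend its substituents away from the axis. Neither end of the dipole should be strongly nucleophilic or electrophilic toward an unactivated alkyne, so both partners should gain little from charge transfer. The forecaster concluded that these costs would fix the barrier above the separated molecules.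

For the lengths, the forecaster reasoned that N9 would carry the larger orbital coefficient and would be the better nucleophile, which is probably mistaken: in nitrous oxide the more nucleophilic end, with the larger HOMO coefficient, is the oxygen. It expected the oxygen end to be less polarizable, so O7-C3 should be longer than N9-C2 at the transition state. The forecaster reasoned that bonding would pay off only after substantial distortion and that the product ring would be fairly stable. It concluded that the transition state should be central.

Now the calculation, one thing at a time. Here the level is ωB97M-V/def2-TZVP//B3LYP-D3(BJ)/def2-SVP in the gas phase, energies are told in electronic energy and a barrier is measured from the separated molecules, save where something else is named. The path has a single stage.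

Geometry comes first. The optimised transition state has an N9-C2 distance of 2.04 Å at the transition state. The forecast of 2.18 Å for N9-C2 proved 0.14 Å too long, which counts as a hit. The other new bond stands at an O7-C3 distance of 2.12 Å. The forecast of 2.40 Å for O7-C3 proved 0.28 Å too long. For scale, the path ends with an N9-C2 distance of 1.38 Å at the product end of the path and an O7-C3 distance of 1.33 Å.

On to how far the bonds have come. By bond order is meant the Wiberg bond order in the IAO basis, by charge the IAO charge, at B3LYP-D3(BJ)/def2-SVP. The new bonds show N9-C2 with a bond order of 0.37 at the transition state and O7-C3 with a bond order of 0.30. Inside the partners, the calculation has O7-N8 with a bond order of 1.43, N8-N9 with a bond order of 2.12 and C3-C2 with a bond order of 2.47. Counted as progress, N9-C2 has made 30% of its change in bond order, and O7-C3 has made 25% of its change in bond order. The two forming bonds have made 27% of their change in bond order on average, with a synchronicity of 0.91 at the transition state. As for the place of the saddle point along the path: the blind forecast that the transition state would be central does not hold: the transition state is early.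

Next the orbitals, both pairings of the two partners. The gap from the HOMO of partner A to the LUMO of partner B at B3LYP-D3(BJ)/def2-SVP, 10.4 eV, is larger than the gap from the HOMO of partner B to the LUMO of partner A at B3LYP-D3(BJ)/def2-SVP, 6.8 eV.

The energies come last, starting with what it costs to reshape each partner. Partner A takes 30.7 kcal/mol of electronic energy to distort partner A into its transition-state shape at B3LYP-D3(BJ)/def2-SVP in the gas phase. Partner B takes 8.9 kcal/mol of electronic energy to distort partner B into its transition-state shape at B3LYP-D3(BJ)/def2-SVP in the gas phase. Against that stands an electronic interaction energy of -16.1 kcal/mol between the two distorted partners at the transition state at B3LYP-D3(BJ)/def2-SVP in the gas phase. Over the whole step, the calculation has a -45.0 kcal/mol reaction energy at ωB97M-V/def2-TZVP//B3LYP-D3(BJ)/def2-SVP in the gas phase, in electronic energy, between the separate, relaxed molecules of the two sides. That leaves the height of the climb itself. On the geometries optimised at B3LYP-D3(BJ)/def2-SVP, the saddle point's and those of the minima on both sides, the barrier in electronic energy above the separated molecules in the gas phase comes to 23.4 kcal/mol at B3LYP-D3(BJ)/def2-SVP, 26.5 kcal/mol at B3LYP-D3(BJ)/def2-TZVP, 28.9 kcal/mol at ωB97X-D/6-311+G(d,p), 31.4 kcal/mol at ωB97X-D/def2-TZVP and 28.7 kcal/mol at ωB97M-V/def2-TZVP. The blind forecast of 28.0 kcal/mol for the barrier in electronic energy above the separated molecules at ωB97M-V/def2-TZVP//B3LYP-D3(BJ)/def2-SVP in the gas phase proved 0.7 kcal/mol too low, which counts as a hit.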